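I start with what is drawn. The dipole is `CC(=O)[CH:4]=[N+:5]=[N-:3]`. C4 bears one hydrogen and an acetyl group, and it is joined to N5, which is joined to the terminal N3. The partner is `N#C[C:2]#[C:9]C#N`. C2 and C9 share a triple bond, and each bears a cyano group. C4-C2 forms. N3-C9 forms. The product `CC(=O)[C@H:4]1[N:5]=[N:3][C:9](C#N)=[C:2]1C#N` is a five-membered ring, and C4 is its saturated carbon. At the saddle point the reacting atoms form a ring of five atoms, with the acetyl carbonyl group s-cis to the reacting C4-N5 double bond.

How high is the climb? The forecaster reasoned that the acetyl group pulls density out of the dipole and should make it a poorer nucleophile. It reasoned that the two cyano groups should make the alkyne a strong electrophile. The forecaster concluded that the activated alkyne would outweigh the deactivated dipole. For the reaction energy, the forecaster argued that two new sigma bonds would be bought with one alkyne pi bond and the weak pi system of the dipole. It expected the lost conjugation between acetyl group and diazo unit to take something back.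

Now I need numbers. One convention before them: energies are given in electronic energy at ωB97M-V/def2-TZVP//B3LYP-D3(BJ)/def2-SVP in the gas phase, unless something else is named, and a barrier is counted from the separated molecules. I commit to the bare quantity, and the calculation gives a barrier of 14.1 kcal/mol in electronic energy above the separated molecules at ωB97M-V/def2-TZVP//B3LYP-D3(BJ)/def2-SVP in the gas phase. The blind forecast of 13.0 kcal/mol for the barrier in electronic energy above the separated molecules at ωB97M-V/def2-TZVP//B3LYP-D3(BJ)/def2-SVP in the gas phase came out 1.1 kcal/mol too low, which counts as a hit. On the energy of the whole step, the blind forecast of -58.0 kcal/mol for the reaction energy in electronic energy between the separate, relaxed molecules of the two sides at ωB97M-V/def2-TZVP//B3LYP-D3(BJ)/def2-SVP in the gas phase came out 12.1 kcal/mol too low.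

Next I change the kind of energy. With zero-point energy, going from electronic energy to electronic energy with zero-point energy at B3LYP-D3(BJ)/def2-SVP in the gas phase moves the barrier, counted from the separated molecules, by 0.7 kcal/mol, which counts as about the same. For enthalpy, going from electronic energy to enthalpy at B3LYP-D3(BJ)/def2-SVP in the gas phase moves the barrier, counted from the separated molecules, by 0.1 kcal/mol, which counts as about the same. Free energy is the next stop, and the same saddle point stands at a barrier of 25.9 kcal/mol in free energy (harmonic, 1 atm) above the separated molecules at ωB97M-V/def2-TZVP//B3LYP-D3(BJ)/def2-SVP in the gas phase. Soft vibrations can be treated another way. After Grimme, the entropy of each vibration lies between that of a harmonic oscillator and that of a free rotor, closer to the rotor the softer the vibration, while zero-point energy and enthalpy stay harmonic. Treated so, I find a barrier of 26.3 kcal/mol in free energy (low modes after Grimme, 1 atm) above the separated molecules at ωB97M-V/def2-TZVP//B3LYP-D3(BJ)/def2-SVP in the gas phase. With the other standard state it is a barrier of 24.4 kcal/mol in free energy (low modes after Grimme, 1 M) above the separated molecules at ωB97M-V/def2-TZVP//B3LYP-D3(BJ)/def2-SVP in the gas phase.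

Then I move the starting point of the count. The two partners form a complex, and from there the computed value is a barrier of 18.8 kcal/mol in electronic energy above the complex of the two partners at ωB97M-V/def2-TZVP//B3LYP-D3(BJ)/def2-SVP in the gas phase. At the level of the geometry, counted from the complex of the two partners the barrier in electronic energy at B3LYP-D3(BJ)/def2-SVP in the gas phase is 6.5 kcal/mol higher than counted from the separated molecules. One caution: in a basis of this size each partner borrows the other's basis functions once the two are close, which lowers the complex and the transition state by a few kcal/mol against the separated molecules (basis-set superposition).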